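In `FC(F)(F)c1ccc([N:8]=[N+:3]=[N-:9])cc1.N#C[C:6]#[CH:2]>>N#C[c:6]1[n:8](-c2ccc(C(F)(F)F)cc2)[n:3][n:9][cH:2]1` the bonds to be made are N8-C6 and N9-C2. The step drawn here, read from left to right, is a 1,3-dipolar cycloaddition of an azide to an alkyne. The azide `[N-:9]=[N+:3]=[N:8]c1ccc(C(F)(F)F)cc1` is a chain of three nitrogens on a benzene ring. N8 is the nitrogen attached to that ring, N3 is the middle nitrogen with a formal positive charge, and N9 is the end nitrogen with a formal negative charge. Para to N8, the benzene ring carries a trifluoromethyl group. In the alkyne `[CH:2]#[C:6]C#N`, C2 is the end carbon and bears a hydrogen, while C6 bears a cyano group. The drawing pairs the two substituted ends, the aryl-bearing nitrogen with the cyano-bearing carbon, and it pairs the end nitrogen with the hydrogen-bearing carbon. Of bonds to break, the drawing has none. What is new in the product `N#C[c:6]1[cH:2][n:9][n:3][n:8]1-c1ccc(C(F)(F)F)cc1` is a five-membered triazole ring. In it the aryl group on N8 and the cyano group on C6 stand on neighbouring ring atoms, C2 bears the one ring hydrogen, and N3 and N9 are bare ring nitrogens. C6-C2, a triple bond in the alkyne, and N3-N9, a double bond in the azide, are now bonds of that ring. The formal charges of the azide are absent from the ring as drawn. Counted from the complex of the two partners: electronic energies, gas phase, geometries from B3LYP-D3(BJ)/def2-SVP throughout. This step's barrier reads 17.6 kcal/mol at B3LYP-D3(BJ)/def2-SVP and 19.6 kcal/mol at B3LYP-D3(BJ)/def2-TZVP, a move by +2.0 kcal/mol. The median move among 93 steps of its class computed alike is +1.9 kcal/mol; eight of ten are found in the span from +1.3 kcal/mol to +2.4 kcal/mol: this step lies inside that span. The B3LYP-D3(BJ)/def2-TZVP barrier of a next step computed alike is estimated from its B3LYP-D3(BJ)/def2-SVP barrier by adding the class's median, and 0.6 kcal/mol is the allowance: in the class itself that held for eight of ten or more of the steps. Left as it stands, this step's 17.6 kcal/mol at B3LYP-D3(BJ)/def2-SVP lies 2.0 kcal/mol from its barrier at B3LYP-D3(BJ)/def2-TZVP; with the median added the sum reads 19.5 kcal/mol and misses by 0.1 kcal/mol: within the allowance. This step is itself among the 93 steps counted.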